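Let us put the step on the board and read it from left to right: `[CH2:6]=[N+:3]=[N-:5].CC(C)[C:9]#[CH:1]>>CC(C)[C:9]1=[CH:1][CH2:6][N:3]=[N:5]1`.

Two bonds have to be made, C6-C1 and N5-C9. C6-C1 joins the methylene carbon to the terminal carbon of the triple bond. N5-C9 joins the end nitrogen to the carbon that bears the isopropyl group. C6-N3 drops to a single bond. C1-C9 is drawn triple on the left and double on the right. As drawn, N3 carries the positive charge and N5 the negative one, and on the right both atoms are neutral. The product holds a ring of five atoms: C9, C1, C6, N3 and N5.

The step drawn here, read from left to right, is a 1,3-dipolar cycloaddition of a diazo compound to an alkyne.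

We have one set of structures to work with. The saddle point and the minima on both sides were optimised at B3LYP-D3(BJ)/def2-SVP, and each further level is a single point on those geometries. How high is the barrier at each level? How much energy separates the two sides? And how far does each figure lie from the one at the geometry's own level?

We fix a convention here: unless something else is named, an energy here is an electronic energy at B3LYP-D3(BJ)/def2-SVP in the gas phase and a barrier is counted from the separated molecules. Our reference figure is a 13.4 kcal/mol barrier at B3LYP-D3(BJ)/def2-SVP in the gas phase, in electronic energy, above the separated molecules. Now we take the dispersion term away and keep the basis set, and the saddle point carries an 18.5 kcal/mol barrier at B3LYP/def2-SVP//B3LYP-D3(BJ)/def2-SVP in the gas phase, in electronic energy, above the separated molecules. With the dispersion term back and a change of basis set, the calculation has an 11.7 kcal/mol barrier at B3LYP-D3(BJ)/6-31G(d)//B3LYP-D3(BJ)/def2-SVP in the gas phase, in electronic energy, above the separated molecules. The next level keeps that basis set and brings a 14.8 kcal/mol barrier at M06-2X/6-31G(d)//B3LYP-D3(BJ)/def2-SVP in the gas phase, in electronic energy, above the separated molecules. Our final level returns to the original basis set and gives a 16.5 kcal/mol barrier at ωB97X-D/def2-SVP//B3LYP-D3(BJ)/def2-SVP in the gas phase, in electronic energy, above the separated molecules.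

Now we turn to the two ends of the step, taking the levels in the same order. The reference figure here is a -56.1 kcal/mol reaction energy at B3LYP-D3(BJ)/def2-SVP in the gas phase, in electronic energy, between the separate, relaxed molecules of the two sides. Next on the board goes a -50.8 kcal/mol reaction energy at B3LYP/def2-SVP//B3LYP-D3(BJ)/def2-SVP in the gas phase, in electronic energy, between the separate, relaxed molecules of the two sides. Beneath it we write a -60.3 kcal/mol reaction energy at B3LYP-D3(BJ)/6-31G(d)//B3LYP-D3(BJ)/def2-SVP in the gas phase, in electronic energy, between the separate, relaxed molecules of the two sides. Then comes a -61.9 kcal/mol reaction energy at M06-2X/6-31G(d)//B3LYP-D3(BJ)/def2-SVP in the gas phase, in electronic energy, between the separate, relaxed molecules of the two sides. The column ends with a -61.8 kcal/mol reaction energy at ωB97X-D/def2-SVP//B3LYP-D3(BJ)/def2-SVP in the gas phase, in electronic energy, between the separate, relaxed molecules of the two sides.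

That leaves the distance of each barrier from our reference, and the dispersion term has its own line: at B3LYP-D3(BJ)/def2-SVP, in electronic energy, the D3(BJ) dispersion term lowers the barrier, counted from the separated molecules, by 5.1 kcal/mol. Next we take the change of basis set: from B3LYP-D3(BJ)/def2-SVP to B3LYP-D3(BJ)/6-31G(d)//B3LYP-D3(BJ)/def2-SVP the barrier, counted from the separated molecules, falls by 1.7 kcal/mol; both barriers are in electronic energy in the gas phase. For the level after that, from B3LYP-D3(BJ)/def2-SVP to M06-2X/6-31G(d)//B3LYP-D3(BJ)/def2-SVP the barrier, counted from the separated molecules, rises by 1.4 kcal/mol; both barriers are in electronic energy in the gas phase. And for our final level, from B3LYP-D3(BJ)/def2-SVP to ωB97X-D/def2-SVP//B3LYP-D3(BJ)/def2-SVP the barrier, counted from the separated molecules, rises by 3.1 kcal/mol; both barriers are in electronic energy in the gas phase.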